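`C[Si-:1](C)[S@H+:2]CCc1ccccc1`

The bonds at stake are Si1-H2, which has to form, and S2-H2, which has to break, in the step `C[Si-:1](C)[S@H+:2]CCc1ccccc1>>C[SiH:1](C)[S:2]CCc1ccccc1`. The step drawn here, read from left to right, is a shift of a hydrogen from sulfur to silicon in the Lewis adduct of a silylene with a single thiol molecule, the second half of the insertion into the S-H bond, computed in the gas phase.

On the left, Si1 carries two methyl groups and a formal negative charge, and it is bonded to S2. S2 carries a formal positive charge, the hydrogen H2 and a chain of two methylene groups that ends in a phenyl ring. On the right, the former H2 is bonded to Si1, which keeps both methyl groups and its bond to S2, while S2 holds only Si1 and the chain. Neither atom bears a formal charge there. Counting bonds gives the same account: Si1 holds three on the left and four on the right, and S2 holds three on the left and two on the right. The drawn change is therefore confined to three atoms, Si1, S2 and H2. The phenyl ring and the methyl groups take no part in it, since no bond to them forms or breaks. Three matters are open: where on the path the saddle point lies, how far the bonds have changed there, and how high it stands.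

H2 has to cross from S2 to Si1, and the path from the reactant end to the product end tells how that crossing goes. Here the level is B3LYP-D3(BJ)/def2-SVP in the gas phase, energies are told in electronic energy and a barrier is measured from the minimum at the reactant end of the path, save where something else is named. Bond orders are Wiberg bond orders in the IAO basis. Along the path the bonds change in one stage.

The atoms to watch are Si1, S2 and H2: the point at 28% of the stretch of the path in which the bonds change has an electronic energy at B3LYP-D3(BJ)/def2-SVP in the gas phase of 4.9 kcal/mol above the minimum at the reactant end of the path, with 2.07 Å for Si1-H2 (bond order 0.16), 1.40 Å for S2-H2 (0.80).

Where does the transition state lie? The transition state comes at 68% of the stretch of the path in which the bonds change. How far has the bond change gone at that saddle point? At the transition state the two forming and breaking bonds stand, on average, at 60% of their change in bond order; under 40% counts as early and over 60% as late, so it is central; the per cent of the stretch measures something else, the place on the way. How high does the path go? The calculation finds a barrier that comes to 6.9 kcal/mol in electronic energy above the minimum at the reactant end of the path at B3LYP-D3(BJ)/def2-SVP in the gas phase. Beside it stands a barrier that comes to 11.5 kcal/mol in electronic energy above the minimum at the reactant end of the path at ωB97M-V/def2-TZVP//B3LYP-D3(BJ)/def2-SVP in the gas phase.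

Then the bonds to look at are Si1-H2 and S2-H2: the point at 78% of the stretch of the path in which the bonds change has an electronic energy at B3LYP-D3(BJ)/def2-SVP in the gas phase of 6.1 kcal/mol above the minimum at the reactant end of the path, with 1.58 Å for Si1-H2 (bond order 0.67), 1.79 Å for S2-H2 (0.27). The point at 78% of that stretch is not the path's end: its energy stands 62.4 kcal/mol above the minimum at the product end of the path. The step has a reaction energy of -56.3 kcal/mol in electronic energy between the minima at the two ends of the path at B3LYP-D3(BJ)/def2-SVP in the gas phase.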